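The forecaster had the drawn structures, the list of bonds that change, the level and the medium. It had none of the numbers of the calculation: no distance, no bond order, no energy.

The reaction on the bench of the mind is `Cl[C:9]([CH:4]=[C:7]=[O:3])=[O:10].CC(C)(C)[CH:2]=[O:8]>>CC(C)(C)[C@H:2]1[O:10][C:9](Cl)=[CH:4][C:7](=[O:3])[O:8]1`. As drawn, from left to right, this step is a [4+2] cycloaddition of an alpha-oxoketene with a carbonyl compound to a 1,3-dioxin-4-one. Partner A is `[O:3]=[C:7]=[CH:4][C:9](=[O:10])Cl`, which bears O3, C4, C7, C9 and O10, and partner B is `CC(C)(C)[CH:2]=[O:8]`, which bears C2 and O8.

Reading the drawing from left to right, C9 bears the chlorine and is double-bonded to O10. C4 carries one hydrogen and links C9 to C7, the central carbon of the ketene, and O3 sits on C7. In the aldehyde, C2 carries a hydrogen and a tertiary butyl group and is double-bonded to O8. Two bonds form, O10-C2 and C7-O8. The product is drawn with a six-membered ring. In the drawing, C9-C4 rises to a double bond, while O10-C9, C4-C7 and C2-O8 each drop to a single bond. O3 stays on C7 as a carbonyl oxygen in the product.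

The forecaster reasoned that C7 would be strongly electrophilic, with a cumulated oxygen on one side and the chlorine-bearing carbonyl on the other. It reasoned that O8 would use a lone pair to attack C7 readily, and that C7-O8 would be well formed at the saddle point. It expected O10 to be a poor nucleophile, and it reasoned that the chlorine and the carbonyl would pull density away from it. It thought that C2 would be shielded by its tertiary alkyl group, and that O10-C2 would stay long at the saddle point. The forecaster guessed a distance for each of these two bonds. The forecaster thought that so reactive a ketene would have a modest electronic barrier. It expected a free-energy cost for joining two molecules into one, and it thought that the tertiary alkyl group would add some resistance. The forecaster guessed a single figure for the barrier. The forecaster reasoned that C7-O8 would be largely formed and that O10-C2 would be only beginning, and it concluded that the transition state would be central.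

Now the optimised saddle point, beginning with the bond to the aldehyde oxygen. The structure has a C7-O8 distance of 1.84 Å at the transition state, against a C7-O8 distance of 1.38 Å at the product end of the path. The blind forecast of 1.85 Å for C7-O8 at the transition state came out 0.01 Å too long, which counts as a hit.

Then comes the other forming bond, the one that reaches the aldehyde carbon: an O10-C2 distance of 2.25 Å, against an O10-C2 distance of 1.44 Å at the product end of the path. The blind forecast of 2.35 Å for O10-C2 at the transition state came out 0.10 Å too long, which counts as a hit.

How far have the bonds come at that point? By bond order is meant the Wiberg bond order in the IAO basis, by charge the IAO charge, at B3LYP-D3(BJ)/def2-SVP. The two forming bonds show O10-C2 with a bond order of 0.13 at the transition state and C7-O8 with a bond order of 0.38. The framework of the ketene partner has C9-C4 with a bond order of 1.25, O10-C9 with a bond order of 1.67 and C4-C7 with a bond order of 1.39. The aldehyde carbonyl shows C2-O8 with a bond order of 1.65. Put as progress, O10-C2 stands at 14% of its change in bond order, and C7-O8 stands at 39% of its change in bond order. On average the two forming bonds stand at 27% of their change in bond order, with a synchronicity of 0.54 at the transition state. At the transition state, O10-C2 is less advanced than C7-O8. The blind forecast that the transition state would be central does not hold: the transition state is early.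

What happens to the charge between the two molecules? Partner B has given up 0.21 e of charge at the transition state, and partner A has taken up 0.21 e of charge at the transition state. The aldehyde oxygen shows -0.41 e on O8 at the reactant end of the path, then -0.33 e on O8 at the transition state. The ketene carbon shows 0.53 e on C7 at the reactant end of the path, then 0.48 e on C7 at the transition state.

Energies come next. The level is ωB97M-V/def2-TZVP//B3LYP-D3(BJ)/def2-SVP in the gas phase and the energies are given in free energy (harmonic, 1 M), unless something else is named; a barrier is counted from the separated molecules. For the frontier orbitals, the gap from the HOMO of partner B to the LUMO of partner A at B3LYP-D3(BJ)/def2-SVP, 4.5 eV, is smaller than the gap from the HOMO of partner A to the LUMO of partner B at B3LYP-D3(BJ)/def2-SVP, 7.2 eV.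

The step as drawn has a reaction energy of -6.0 kcal/mol in free energy (harmonic, 1 M) between the separate, relaxed molecules of the two sides at ωB97M-V/def2-TZVP//B3LYP-D3(BJ)/def2-SVP in the gas phase.

What does a surrounding medium do to the climb? Going from the gas phase to the SMD (solvation model based on density) continuum model of toluene at B3LYP-D3(BJ)/def2-SVP, in electronic energy, raises the barrier, counted from the separated molecules, by 1.6 kcal/mol. For the polar case, going from the gas phase to the SMD (solvation model based on density) continuum model of acetonitrile at B3LYP-D3(BJ)/def2-SVP, in electronic energy, raises the barrier, counted from the separated molecules, by 2.0 kcal/mol.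

That leaves the height of the barrier itself, which the calculation follows through several methods on one set of structures. The barrier in free energy (harmonic, 1 M) above the separated molecules in the gas phase, always with the saddle point and the minima on both sides as optimised at B3LYP-D3(BJ)/def2-SVP, comes to 10.9 kcal/mol at B3LYP-D3(BJ)/def2-SVP, 15.9 kcal/mol at B3LYP/6-31G(d), 15.7 kcal/mol at M06-2X/6-311+G(d,p), 16.4 kcal/mol at M06-2X/def2-TZVP and 15.5 kcal/mol at ωB97M-V/def2-TZVP. The blind forecast of 22.0 kcal/mol for the barrier in free energy (harmonic, 1 M) above the separated molecules at ωB97M-V/def2-TZVP//B3LYP-D3(BJ)/def2-SVP in the gas phase came out 6.5 kcal/mol too high.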